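Let us begin with the ring of atoms in which the bonds change, and for that we write the step on the board: `[CH:5]#[N+:3][NH-:7].CC(C)(C)C[C:2]#[CH:9]>>CC(C)(C)C[c:2]1[nH:7][n:3][cH:5][cH:9]1`. The step drawn here, read from left to right, is a 1,3-dipolar cycloaddition of a nitrile imine to an alkyne. On the left, C5 carries one hydrogen and is triply bonded to N3, which bears a formal positive charge; N3 is bonded to N7, which carries a hydrogen and bears a formal negative charge. In the alkyne, C9 carries a hydrogen, and C2 carries a methylene group that leads on to a tert-butyl group. The two new bonds are C5-C9 and N7-C2. At the saddle point the reacting atoms form a ring of five atoms: C5, N3, N7, C2 and C9. The drawn product is a five-membered ring, with N7 and its hydrogen next to N3, and the side chain on C2.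

The geometries come from B3LYP-D3(BJ)/def2-SVP: the saddle point and the minima on both sides are optimised there, and every other level on our board is a single point on those geometries. We have three questions. How high does the saddle point stand above the separated molecules? What is the energy between the two relaxed sides of the step? And what do these numbers come to at each of the other levels?

Unless something else is named, barriers are counted from the separated molecules and given in electronic energy, in the gas phase, at B3LYP-D3(BJ)/def2-SVP. We take the height of the saddle point first, and the calculation gives a barrier that comes to 6.7 kcal/mol above the separated molecules, in electronic energy at B3LYP-D3(BJ)/def2-SVP in the gas phase. Across the whole step we write down a -110.0 kcal/mol reaction energy between the separate, relaxed molecules of the two sides, in electronic energy at B3LYP-D3(BJ)/def2-SVP in the gas phase.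

We stay with the same basis set for the next line, and its single point yields a barrier that comes to 11.4 kcal/mol above the separated molecules, in electronic energy at B3LYP/def2-SVP//B3LYP-D3(BJ)/def2-SVP in the gas phase. For the whole step, the entry is a -104.3 kcal/mol reaction energy between the separate, relaxed molecules of the two sides, in electronic energy at B3LYP/def2-SVP//B3LYP-D3(BJ)/def2-SVP in the gas phase. Going from B3LYP-D3(BJ)/def2-SVP to B3LYP/def2-SVP//B3LYP-D3(BJ)/def2-SVP, in electronic energy in the gas phase, raises the barrier, counted from the separated molecules, by 4.7 kcal/mol.

The last line changes functional and basis set at once, and on the structures we already have its single point yields a barrier that comes to 9.8 kcal/mol above the separated molecules, in electronic energy at ωB97M-V/def2-TZVP//B3LYP-D3(BJ)/def2-SVP in the gas phase. Across the step we now read a -110.9 kcal/mol reaction energy between the separate, relaxed molecules of the two sides, in electronic energy at ωB97M-V/def2-TZVP//B3LYP-D3(BJ)/def2-SVP in the gas phase. Going from B3LYP-D3(BJ)/def2-SVP to ωB97M-V/def2-TZVP//B3LYP-D3(BJ)/def2-SVP, in electronic energy in the gas phase, raises the barrier, counted from the separated molecules, by 3.1 kcal/mol.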